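`O[CH3:9].[H]/N=[CH:8]\[O:3]N>>[H]/N=[CH:8]\[CH2:9]O.N[OH:3]`

On the reactant side stand two molecules: methanol, a methyl group on a hydroxyl oxygen, and a formimidate whose imine carbon carries an oxygen that is bonded in turn to an amino group. Four bonds change: C9-C8 forms, O3-H9 forms, C9-H9 breaks and C8-O3 breaks. The reacting atoms close a ring of four atoms at the transition state.

As for the two molecules on each side of the arrow, at either end of the path the molecules lie side by side in one complex.

In the order reactant end of the path, transition state, product end, the bonds that change have these Wiberg orders (IAO basis, at B3LYP-D3(BJ)/def2-SVP): C9-C8 0.00, 0.29, 0.99; O3-H9 0.00, 0.21, 0.81; C9-H9 0.95, 0.43, 0.00; C8-O3 1.00, 0.26, 0.00.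

C8-O3 ties the imine carbon to the aminooxy group, and O3-H9 is the hydroxyl bond of the departing hydroxylamine. In the calculation, at the transition state C8-O3, which breaks, has gone through 74% of its change in bond order, the most among the bonds that form or break, and O3-H9, which forms, through 26%, the least.

Over the bonds that form or break (C9-C8, O3-H9, C9-H9 and C8-O3) the synchronicity at the transition state comes to 0.73; at 1 all of them would have gone through the same share of their change in bond order.

Again reactant end, transition state, product end of the path: the named atoms' IAO charges, at B3LYP-D3(BJ)/def2-SVP, in e: C9 -0.17, -0.13, -0.07; H9 0.11, 0.25, 0.35; O3 -0.28, -0.55, -0.46; C8 0.21, 0.13, 0.03.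

O3 is the oxygen between the imine carbon and the amino nitrogen. By the computed charges, the largest shift toward negative charge among the named atoms on the way to the transition state is O3's: 0.27 e.

H9 is a hydrogen of the methyl group of methanol, and it ends on O3 in hydroxylamine. For this hydrogen, on the way to the transition state H9 has become more positive by 0.14 e: the largest such shift among the named atoms.

The Wiberg orders of an atom's own changing bonds, summed at the reactant end of the path, then at the transition state, then at the product end: O3 (O3-H9 and C8-O3): 1.00, 0.47, 0.81, with its lowest value at the transition state; H9 (O3-H9 and C9-H9): 0.95, 0.64, 0.81, with its lowest value at the transition state.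

For the exchange of the aminooxy group at C8 against the hydroxymethyl group, the calculation gives a barrier in electronic energy above the separated molecules at ωB97M-V/def2-TZVP//B3LYP-D3(BJ)/def2-SVP in the gas phase that comes to 83.4 kcal/mol.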